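Student: What barrier does this step have in two kinds of calculation, and what do I allow for on a next step of its class?

Tutor: Start with the groups that sit on and next to the reacting atoms in the step as drawn: `C1CC1[N+:8](=[CH2:7])[O-:9].CO[C:2]#[CH:5]>>CO[C:2]1=[CH:5][CH2:7][N:8](C2CC2)[O:9]1`. The step drawn here, read from left to right, is a 1,3-dipolar cycloaddition of a nitrone to an alkyne. Take the left-hand molecule. C7 is a methylene end, with two hydrogens and a double bond to N8. N8 carries the positive formal charge and has three neighbours: C7, O9 and a cyclopropyl group, whose three-membered ring stands unchanged on both sides of the arrow. O9 is bonded to N8 alone and carries the negative formal charge. The other molecule has a terminal triple bond between C2 and C5. C5 bears one hydrogen. C2 bears a methoxy group, attached through its oxygen. Now the bonds. C7-C5 forms, joining the methylene end to the carbon that bears the hydrogen. O9-C2 forms, joining the negatively charged oxygen to the carbon that bears the methoxy group. C7-N8 drops to a single bond, and C5-C2 drops to a double bond. At the saddle point the reacting atoms form a ring of five atoms. The product holds a new five-membered ring of C2, C5, C7, N8 and O9, and it has no formal charges. In it C2 bears the methoxy group and O9, C5 has its hydrogen, C7 has two hydrogens, and N8 has the cyclopropyl group.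

Both barriers are electronic energies in the gas phase, counted from the separated molecules, on geometries from B3LYP-D3(BJ)/def2-SVP. At B3LYP/def2-SVP this step's barrier is 12.6 kcal/mol, at B3LYP-D3(BJ)/def2-SVP 6.4 kcal/mol: a move by -6.2 kcal/mol. In its class, 194 steps computed alike, the same change comes to -7.7 kcal/mol in the median and to between -9.1 kcal/mol and -6.1 kcal/mol in eight of ten: this step lies inside that span. The barrier at B3LYP/def2-SVP with the class's median added came within 1.6 kcal/mol of the barrier at B3LYP-D3(BJ)/def2-SVP in eight of ten or more of these steps: allow for as much on a next step of the class. Tried on this step: 4.9 kcal/mol expected, 6.4 kcal/mol found at B3LYP-D3(BJ)/def2-SVP: off by 1.5 kcal/mol, inside the allowance.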